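`C[C:2](=O)[C@@H:8](N)[CH2:6]C`

Bonds to track here: C2-H6, C6-H6, C8-C2 and C8-C6, all in `C[C:2](=O)[C@@H:8](N)[CH2:6]C>>C/[CH:6]=[CH:8]\N.C[CH:2]=O`. The steps classed with this one are steps that start from one molecule, taken from two public data sets and computed anew; they share one pattern of bonds with it: a carbon-hydrogen bond forms, a carbon-carbon bond breaks, a carbon-hydrogen bond breaks and a carbon-carbon single bond becomes a double bond. The class takes in which changing bonds share an atom and leaves out all else in a structure; in size the members go up to 10 non-hydrogen atoms.

The reactant is an alpha-amino ketone, a chain of five carbons with one stereocentre. C2 is the carbonyl carbon and carries its oxygen and a methyl group. C8, the stereocentre, is bonded to C2 and carries an amino group and one hydrogen of its own. C6 is a methylene carbon on the far side of C8, and it carries H6, a second hydrogen and a methyl group. H6 sits on C6, two bonds from C2, with C8 between them. C6-H6 breaks and C2-H6 forms, which moves H6 across to the carbonyl carbon. C8-C2 breaks, which splits the one molecule into two, and C8-C6 rises to a double bond. At the saddle point, H6, C2, C8 and C6 make a ring of four atoms. One product is acetaldehyde, where C2 bears the former H6 in place of its bond to C8. The other is an enamine, with the amino group on C8 and the methyl group on C6 on the same side of the new double bond as drawn.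

Geometries from B3LYP-D3(BJ)/def2-SVP; on them electronic energies in the gas phase, barriers from the minimum at the reactant end of the path. At B3LYP-D3(BJ)/def2-SVP this step's barrier is 71.4 kcal/mol, at ωB97M-V/def2-TZVP 73.7 kcal/mol: a move by +2.3 kcal/mol. Eight of ten of the 309 steps of its class computed alike show a move between +0.1 kcal/mol and +5.4 kcal/mol, with a median of +2.7 kcal/mol: this step lies inside that span. The barrier at ωB97M-V/def2-TZVP of a next step computed alike is estimated by its barrier at B3LYP-D3(BJ)/def2-SVP with the class's median added, give or take 2.7 kcal/mol: the sum lay that near in eight of ten or more of the steps counted. With nothing added this step's barriers at B3LYP-D3(BJ)/def2-SVP and at ωB97M-V/def2-TZVP lie 2.3 kcal/mol apart; the class's median added gives a sum of 74.1 kcal/mol, 0.4 kcal/mol away: within the allowance. This step is one of the 309 steps counted.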